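Seeing `COC(=O)c1cc[n:7][c:9]([N:2]=[N+:5]=[N-:3])c1>>COC(=O)c1cc[n:7]2[c:9](c1)[n:2][n:5][n:3]2`, the forecaster thought that the ring nitrogen N7 would use its lone pair to attack the terminal azide nitrogen N3. As drawn, from left to right, this step is an azide-tetrazole ring closure. The azide chain runs from C9 through N2 and N5 to N3, and C9 is bonded to N7 inside the six-membered ring. The N7-N3 bond is the one new bond of the step. The drawn product has a five-membered ring of one carbon and four nitrogens, fused to the six-membered ring. The methyl ester stands on the ring carbon para to N7 and is untouched by the step. Only N7, C9 and the three azide nitrogens take part in the bonds that change.

The forecaster pictured the azide turned with N3 on the side of N7, at a cost that would be low. It reasoned that N7 would be a nucleophile of moderate strength. The ester group was expected to draw electron density out of the ring and to make N7 a poorer nucleophile. It should also draw density from C9 and the azide, and N3 should then be a somewhat better acceptor. The forecaster concluded that the loss at N7 would outweigh the gain at N3 and that the barrier would end up slightly raised. The forecaster assumed that the entropic penalty would be small in a closure within one molecule. Bending the azide and building the new bond should then be the main cost of the barrier. At the saddle point the forming N7-N3 bond was expected to be still long. Pyramidalization and bending of the azide should be well under way there, and the forecaster concluded that the transition state would be central between reactant and product.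

For the energies, the level is ωB97M-V/def2-TZVP//B3LYP-D3(BJ)/def2-SVP in the gas phase and the energies are given in free energy (low modes after Grimme, 1 M), unless something else is named; a barrier is counted from the minimum at the reactant end of the path. The balance between the open azide and the closed ring is a reaction energy in free energy (low modes after Grimme, 1 M) between the minima at the two ends of the path at ωB97M-V/def2-TZVP//B3LYP-D3(BJ)/def2-SVP in the gas phase that comes to -3.0 kcal/mol. The path runs in one stage. How a surrounding medium acts on the climb comes next. Going from the gas phase to a conductor-like polarizable continuum model of acetonitrile at B3LYP-D3(BJ)/def2-SVP, in electronic energy, lowers the barrier, counted from the reactant at its lowest located minimum, by 1.1 kcal/mol. With the second continuum model, going from the gas phase to the SMD (solvation model based on density) continuum model of acetonitrile at B3LYP-D3(BJ)/def2-SVP, in electronic energy, lowers the barrier, counted from the reactant at its lowest located minimum, by 2.0 kcal/mol. Toluene is the other medium on hand, and going from the gas phase to a conductor-like polarizable continuum model of toluene at B3LYP-D3(BJ)/def2-SVP, in electronic energy, moves the barrier, counted from the reactant at its lowest located minimum, by 0.6 kcal/mol, which counts as about the same. Its second continuum model completes the set: going from the gas phase to the SMD (solvation model based on density) continuum model of toluene at B3LYP-D3(BJ)/def2-SVP, in electronic energy, lowers the barrier, counted from the reactant at its lowest located minimum, by 1.3 kcal/mol. For the height of the barrier itself, with the saddle point and the minima on both sides kept as optimised at B3LYP-D3(BJ)/def2-SVP, the barrier in free energy (low modes after Grimme, 1 M) above the minimum at the reactant end of the path in the gas phase comes to 20.9 kcal/mol at B3LYP-D3(BJ)/def2-SVP, 18.8 kcal/mol at B3LYP/6-31G(d), 20.3 kcal/mol at PBE0-D3(BJ)/def2-TZVP, 22.3 kcal/mol at ωB97X-D/def2-SVP and 20.4 kcal/mol at ωB97M-V/def2-TZVP. The blind forecast of 24.0 kcal/mol for the barrier in free energy (low modes after Grimme, 1 M) above the minimum at the reactant end of the path at ωB97M-V/def2-TZVP//B3LYP-D3(BJ)/def2-SVP in the gas phase lies 3.6 kcal/mol over the calculated value.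

The saddle point now has to be described by its geometry. The optimised structure has an N7-N3 distance of 1.98 Å at the transition state, and the forecast of 1.95 Å for N7-N3 is 0.03 Å shorter than the calculated value and counts as a hit. The closed ring has an N7-N3 distance of 1.35 Å at the product end of the path. By bond order is meant the Wiberg bond order in the IAO basis, by charge the IAO charge, at B3LYP-D3(BJ)/def2-SVP. The three changing bonds stand at an N7-N3 bond order of 0.45 at the transition state, a C9-N2 bond order of 1.18 and an N5-N3 bond order of 2.10. N7 carries a charge of -0.30 e on N7 at the reactant end of the path against a charge of -0.18 e on N7 at the transition state. On N3 the pair is a charge of -0.13 e on N3 at the reactant end of the path and a charge of -0.07 e on N3 at the transition state. N7-N3 has made 36% of its change in bond order. As to where the saddle point lies along the path, the blind forecast that the transition state would be central does not hold: the saddle point is early.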